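`C1C[CH2:5][N:8]1[CH:3]=[O:6]`

Note to self, one azetidine step. N8 carries a formyl group, made of C3 with its one hydrogen and its double bond to O6, and C5 is a ring methylene right next to N8. The step as drawn: `C1C[CH2:5][N:8]1[CH:3]=[O:6]>>C1C[CH2:5][O:6][CH:3]=[N:8]1`. What changes in this step is this: a carbon-oxygen bond forms, a carbon-nitrogen bond breaks, a carbon-nitrogen single bond becomes a double bond and a carbon-oxygen double bond becomes a single bond; the class of this step holds steps that start from one molecule, taken from two public data sets and computed anew, that share one pattern of such changes with it. For the class it counts which bonds change and which of them share an atom, nothing else in the molecule; no member has more than 10 non-hydrogen atoms. The reactant is one neutral molecule, the formamide of azetidine, with no formal charge anywhere. Its four-membered ring is N8, C5 and two unlabelled methylenes. N8 is bonded to three carbons: C3, C5 and one of those methylenes. O6 is a carbonyl oxygen, bonded to C3 alone. C5 bears two hydrogens and has one carbon neighbour besides N8. O6-C5 forms and N8-C5 breaks, which passes C5 from nitrogen to oxygen. C3-N8 rises to a double bond and O6-C3 drops to a single bond. At the saddle point C5, N8, C3 and O6 form a ring of four atoms. The product is a neutral six-membered ring: O6 now bridges C3 and C5 as a ring ether-type oxygen, C3 bears its hydrogen and a double bond to N8, and N8 bears no hydrogen. Geometries from B3LYP-D3(BJ)/def2-SVP; on them electronic energies in the gas phase, barriers from the minimum at the reactant end of the path. -3.4 kcal/mol: by so much this step's barrier moves from M06-2X/def2-TZVP, 78.0 kcal/mol, to ωB97M-V/def2-TZVP, 74.6 kcal/mol. Eight of ten of the 122 steps of its class computed alike show a move between -3.6 kcal/mol and -1.6 kcal/mol, with a median of -2.3 kcal/mol: this step lies inside that span. The rule to carry over to a next step of this class computed alike: barrier at M06-2X/def2-TZVP plus the class's median gives the barrier at ωB97M-V/def2-TZVP, within 1.3 kcal/mol for eight of ten or more of the steps counted. With nothing added this step's barrier at M06-2X/def2-TZVP lies 3.4 kcal/mol from the one at ωB97M-V/def2-TZVP; the class's median brings it to 75.7 kcal/mol, which is 1.1 kcal/mol off: within the allowance. The 122 steps counted include this step.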